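`C=[CH:1][NH:5][CH2:3]/[N:7]=C\C`

A ring of four atoms, C1, N5, C3 and N7, holds the bond changes at the saddle point of this step: `C=[CH:1][NH:5][CH2:3]/[N:7]=C\C>>[NH:5]=[CH2:3].C=[CH:1]/[N:7]=C/C`. A class here gathers steps in which the same bonds change; in this step a carbon-nitrogen bond forms, two carbon-nitrogen bonds break and a carbon-nitrogen single bond becomes a double bond; its fellow members are steps that start from one molecule, from a public data set, recomputed here. The sorting looks at the changing bonds and at which of them share an atom, at nothing beyond in the molecule; the members hold up to 10 non-hydrogen atoms. The reactant `C=[CH:1][NH:5][CH2:3]/[N:7]=C\C` is one open chain with no ring as drawn. C1 is the substituted carbon of a vinyl group, and it is bonded to N5, a secondary amine nitrogen that bears one hydrogen. N5 is bonded to C3, a methylene carbon, and C3 is bonded to N7. N7 is the nitrogen of a carbon-nitrogen double bond; the carbon at the other end of that double bond bears one hydrogen and a methyl group, and C3 stands cis to that methyl group as drawn. C1-N5 breaks, C3-N7 breaks and C1-N7 forms. C3-N5 rises to a double bond. The new double bond stands in `[NH:5]=[CH2:3]`, where C3 bears two hydrogens and N5 bears one. The new bond C1-N7 stands in `C=[CH:1]/[N:7]=C/C`, where N7 bears the vinyl group through C1, and that vinyl group stands trans to the methyl group as drawn. The two barriers are taken from the minimum at the reactant end of the path; one level serves throughout, B3LYP-D3(BJ)/def2-SVP in the gas phase, for geometries and harmonic frequencies too; in this class one molecule passes through the saddle point. Zero-point energy is what a molecule's vibrations keep at absolute zero; a barrier takes in its change from starting point to saddle point. This step's barrier is 71.2 kcal/mol in electronic energy and 68.7 kcal/mol with zero-point energy: a correction of -2.5 kcal/mol. Over 156 counted steps of the class: a median correction of -2.5 kcal/mol, -3.6 kcal/mol to -1.6 kcal/mol for four in five; this step's correction lies inside that range. To estimate a further step of this class, take 2.5 kcal/mol off its electronic barrier and expect to be within 1.1 kcal/mol, as for at least four in five counted steps. Here: 71.2 kcal/mol less 2.5 kcal/mol leaves 68.7 kcal/mol, against 68.7 kcal/mol computed: 0.0 kcal/mol apart, inside the margin.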